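`CS[C:6]([O:2][CH2:1][C:3](c1ccc([N+](=O)[O-])cc1)=[CH2:9])=[S:7]`

S7-C9 must form and O2-C1 must break in `CS[C:6]([O:2][CH2:1][C:3](c1ccc([N+](=O)[O-])cc1)=[CH2:9])=[S:7]>>CS[C:6](=[O:2])[S:7][CH2:9][C:3](c1ccc([N+](=O)[O-])cc1)=[CH2:1]`. The step drawn here, read from left to right, is a concerted [3,3] rearrangement of an O-allylic thiono compound to the S-allylic thiolo compound.

What does the reactant carry at these atoms? C6 is a thiocarbonyl carbon: it holds S7 by a double bond, O2 by a single bond, and a methylthio group. O2 joins C6 to C1, a methylene carbon. C1 is bonded to C3, and C3 bears a para-nitrophenyl group and a double bond to C9, the terminal methylene carbon. The molecule is an allylic xanthate, with S7 and C9 at the two ends of the chain S7, C6, O2, C1, C3, C9.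

Which other bonds change as drawn? C6-O2 rises to a double bond, and S7-C6 drops to a single bond. C1-C3 rises to a double bond, and C3-C9 drops to a single bond.

What is new in the product? It is a dithiocarbonate: C6 is now a carbonyl carbon bearing two sulfur atoms, and C1 is now the terminal methylene carbon.

What do the reacting atoms form on the way? At the saddle point, S7, C6, O2, C1, C3 and C9 form a ring of six atoms, and the ring is a chair.

Geometries from B3LYP-D3(BJ)/def2-SVP; on them electronic energies in the gas phase, barriers from the reactant at its lowest located minimum. This step's barrier reads 26.1 kcal/mol at B3LYP/def2-SVP and 24.5 kcal/mol at B3LYP-D3(BJ)/def2-SVP, a move by -1.6 kcal/mol. Over 201 steps of the class, computed alike, that change has a median of -2.2 kcal/mol; its middle eight tenths run from -3.5 kcal/mol to -1.0 kcal/mol: this step lies inside that span. For a next step computed alike expect the barrier at B3LYP-D3(BJ)/def2-SVP within 1.3 kcal/mol of its barrier at B3LYP/def2-SVP plus the class's median: eight of ten or more of the counted steps lay inside. On this step itself the barrier at B3LYP/def2-SVP lies 1.6 kcal/mol from the one at B3LYP-D3(BJ)/def2-SVP; the median added brings it to 23.9 kcal/mol, 0.6 kcal/mol away: within the allowance. The 201 steps counted include this step.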